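For the reaction `N#Cc1cccc([C@:5]2(c3ccccc3)[CH2:8][C:9](=O)[O:3]2)c1>>N#Cc1cccc([C:5](c2ccccc2)=[CH2:8])c1.O=[C:9]=[O:3]`, which bonds change, in what order do they change, and how high is the barrier?

C5 carries two aryl rings, a phenyl ring and a ring with a cyano group, and it is also bonded to the ring oxygen O3 and to the methylene carbon C8. C9 is a carbonyl carbon joined to C8 and O3. No aryl group sits on C8 or C9. The reactant holds a four-membered lactone ring. Its atoms in order are C5, C8, C9 and O3, and O3 closes back onto C5. The second oxygen on C9 stands outside the ring as the carbonyl oxygen.

Comparing the two sides of the reaction, two bonds break, C5-O3 and C8-C9. The C8-C5 bond rises to a double bond, and O3-C9 gains double-bond character. No new bond joins two atoms that were apart in the reactant. C5 and C8 stay in the alkene `[CH2:8]=[C:5](c1ccccc1)c1cccc(C#N)c1`, with both aryl rings still on C5, while C9 and O3 end up in `O=C=O`. As drawn, from left to right, this step is a loss of carbon dioxide from a beta-lactone ([2+2] cycloreversion to an alkene).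

The forecaster reasoned that stretching C5-O3 would place positive charge on C5, with both aryl rings beside it. It argued that the cyano group should damp this charge and that the phenyl ring should still delocalise it. O3 was expected to depart as a well stabilised acylate-like oxygen. C8-C9 was expected to gain no comparable stabilisation on stretching. The forecaster concluded that C5-O3 would lengthen first and that C8-C9 would give way only afterward. It pictured the ring opening toward a zwitterion-like arrangement, so the path should run in two stages through one transition state. The forecaster thought the C8-C5 double bond would develop and the carbon dioxide unit would straighten only in the second stage. The transition state was expected to be central, since the first stage should carry the bond breaking and the second should not yet have started at the saddle point. The forecaster reasoned that breaking two bonds at once should be costly and that the diaryl substitution at C5 should lower that cost.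

Now to the calculation. The level is B3LYP-D3(BJ)/def2-SVP in the gas phase and the energies are given in electronic energy, unless something else is named; a barrier is counted from the minimum at the reactant end of the path. By bond order is meant the Wiberg bond order in the IAO basis, by charge the IAO charge.

The two ring bonds that must break are the ones to watch along the path, each with its length and its bond order. What do they look like midway through the reorganisation? 50% into the stretch of the path in which the bonds change, the electronic energy at B3LYP-D3(BJ)/def2-SVP in the gas phase stands at 27.8 kcal/mol above the minimum at the reactant end of the path; C8-C9 is 1.61 Å long (bond order 0.79), C5-O3 is 2.24 Å long (0.24).

Where does the transition state lie? The transition state comes at 56% of the stretch of the path in which the bonds change. The blind forecast that the transition state would be central holds: judged by how far the bond changes have come, the transition state is central.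

How high is that saddle point? The transition state carries a barrier of 28.5 kcal/mol in electronic energy above the minimum at the reactant end of the path at B3LYP-D3(BJ)/def2-SVP in the gas phase. Beside it stands a barrier of 36.0 kcal/mol in electronic energy above the minimum at the reactant end of the path at ωB97M-V/def2-TZVP//B3LYP-D3(BJ)/def2-SVP in the gas phase. The blind forecast of 30.0 kcal/mol for the barrier in electronic energy above the minimum at the reactant end of the path at B3LYP-D3(BJ)/def2-SVP in the gas phase was 1.5 kcal/mol too high, which counts as a hit.

Do the two ring bonds change together or one after the other? C5-O3 reaches half of its change at 36% of the stretch of the path in which the bonds change, and C8-C9 reaches half of its change at 67% of that stretch. C5-O3 is further along than C8-C9 at the transition state. On the sequence, the blind forecast that C5-O3 would change before C8-C9 along the path holds: along the path C8-C9 lags behind C5-O3. As for the shape of the path, the forecast that the path would run in two stages does not hold: the path runs in one stage.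

What do the two ring bonds look like once the saddle point is behind them? 73% into the stretch of the path in which the bonds change, the electronic energy at B3LYP-D3(BJ)/def2-SVP in the gas phase stands at 20.9 kcal/mol above the minimum at the reactant end of the path; C8-C9 is 1.89 Å long (bond order 0.37), C5-O3 is 2.41 Å long (0.03). The point at 73% of that stretch is not the path's end: its energy stands 38.8 kcal/mol above the minimum at the product end of the path. The calculation gives a reaction energy of -17.9 kcal/mol in electronic energy between the minima at the two ends of the path at B3LYP-D3(BJ)/def2-SVP in the gas phase.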